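The bonds to be made in `CC(=O)N/[C:4](=[CH:3]\CCC[CH:1]=[CH2:9])[CH:5]=[CH2:6]>>CC(=O)N[C:4]1=[CH:5][CH2:6][CH2:9][C@@H:1]2CCC[C@@H:3]21` are C3-C1 and C6-C9, and no bond breaks outright. Three double bonds are spent: C3-C4, C5-C6 and C1-C9 each drop to a single bond, and C4-C5 rises to a double bond. In the reactant, C3, C4, C5 and C6 make up a diene with C3 and C6 as its two ends, and C4 carries the nitrogen of an acetylamino group. The remaining carbon-carbon double bond, C1-C9, is a terminal alkene: C9 is a methylene end, and C1 carries the chain. Three methylene groups link C3 to C1, so diene and alkene belong to one molecule, and the step is an intramolecular Diels-Alder reaction. The carbon skeleton trades three carbon-carbon double bonds for one, and two new single bonds appear. The chain joins C3 to C1, so the new bond C3-C1 closes a ring of five atoms: C3, C1 and the three methylene carbons. The new bond C6-C9 closes a ring of six atoms: C3, C4, C5, C6, C9 and C1. In `CC(=O)N[C:4]1=[CH:5][CH2:6][CH2:9][C@@H:1]2CCC[C@H:3]12` the two rings share C3-C1, and each of these two carbons keeps one hydrogen. The calculation locates a cis transition state for this closure. How high is the barrier to it?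

Each number in a solvent rests on single points at the gas-phase geometries, in electronic energy at B3LYP-D3(BJ)/def2-SVP, and is set against the gas phase; the barrier is counted from the minimum at the reactant end of the path; up to 0.5 kcal/mol counts as about the same. The calculation finds for this closure a barrier of 19.6 kcal/mol in the gas phase. In acetonitrile the conductor-like model raises the barrier by 0.7 kcal/mol and SMD raises it by 0.8 kcal/mol. The acetylamino group stands on C4 in both structures as drawn. In toluene the conductor-like model raises the barrier by 0.4 kcal/mol and SMD raises it by 0.6 kcal/mol: the first counts as about the same as in the gas phase. Acetonitrile and toluene leave the barrier about where the other does, 0.3 kcal/mol apart, both in the conductor-like model. As drawn, C6 and C9 end up as methylene groups of the six-membered ring. By charge is meant the IAO charge. The labelled atoms are C3, C4, C5 and C6 of the diene and C1 and C9 of the alkene, and at them C3-C1 and C6-C9 form, C4-C5 rises to a double bond, and C3-C4, C5-C6 and C1-C9 drop to single bonds. At the transition state the labelled atoms bear about as much charge, signs aside, as at the reactant end of the path. Of every 100 steps computed alike whose labelled atoms bear about as much charge, signs aside, at the transition state, acetonitrile in the conductor-like model lowers the barrier in 46, leaves it about the same in 36 and raises it in 18: this step is one of the 18 with the higher barrier; in SMD acetonitrile raises this step's barrier.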